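`Fc1c(F)c(F)c(/[CH:2]=[S+:1]/[O-:6])c(F)c1F.CS[CH:4]=[CH2:3]`

I start with the ring of atoms in which the bonds change. Five reacting atoms make it up: C2, S1, O6, C3 and C4. I write the step down as drawn: `Fc1c(F)c(F)c(/[CH:2]=[S+:1]/[O-:6])c(F)c1F.CS[CH:4]=[CH2:3]>>CS[C@H:4]1[C@H:2](c2c(F)c(F)c(F)c(F)c2F)[S:1][O:6][CH2:3]1`. As drawn, from left to right, this step is a 1,3-dipolar cycloaddition of a sulfine (a thiocarbonyl oxide) to an alkene.

Now I read the structures. C2, S1 and O6 belong to the sulfine. C2 carries one hydrogen and an aryl ring with five fluorines. As drawn, C2 is double-bonded to S1. S1 holds the formal plus and O6 the formal minus. C3 and C4 belong to the alkene. C4 carries one hydrogen and the methylthio group. C3 is the methylene end. So the open ring has two gaps, one between C2 and C4 and one between O6 and C3. Two bonds form: C2-C4 and O6-C3. C2-S1 drops to a single bond. C4-C3 drops to a single bond. In the drawn product, S1 carries no formal charge, and O6 is bonded to S1 and C3. C2 is bonded to S1 and C4. The drawn product holds a five-membered ring of sulfur, oxygen and three carbons. That settles the structures, and I move on to the path.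

Two conventions come next. Unless something else is named, an energy here is an electronic energy at B3LYP-D3(BJ)/def2-SVP in the gas phase, and a barrier is counted from the complex of the two partners. The transition state computed for this step is the exo one. The bond orders are of Wiberg's kind, in the IAO basis and the charges are IAO charges.

Now I look at C2-C4 and O6-C3 on the computed path. 4% into the stretch of the path in which the bonds change, the electronic energy at B3LYP-D3(BJ)/def2-SVP in the gas phase stands at 12.6 kcal/mol above the complex of the two partners; C2-C4 is 2.69 Å long (bond order 0.06), O6-C3 is 2.46 Å long (0.07).

Where does the transition state lie? The transition state lies at 46% of the stretch of the path in which the bonds change.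

How high does the path go there? The calculation gives a 22.9 kcal/mol barrier in electronic energy above the complex of the two partners at B3LYP-D3(BJ)/def2-SVP in the gas phase. Right beside it stands a 30.1 kcal/mol barrier in electronic energy above the complex of the two partners at ωB97M-V/def2-TZVP//B3LYP-D3(BJ)/def2-SVP in the gas phase.

How far have the bond changes come at the transition state? Judged by how far the bond changes have come at the transition state, 38% on average (under 40% early, over 60% late), the transition state is early; the per cent of the stretch says where it lies on the way, which is another measure. The path runs in one stage.

I go on to the same atoms, C2 and C4, O6 and C3. 76% into the stretch of the path in which the bonds change, the electronic energy at B3LYP-D3(BJ)/def2-SVP in the gas phase stands at 8.0 kcal/mol above the complex of the two partners; C2-C4 is 1.99 Å long (bond order 0.71), O6-C3 is 1.70 Å long (0.80). At 76% of that stretch the path is not yet at its end: the energy there lies 35.6 kcal/mol above the minimum at the product end of the path. Next comes a reaction energy of -27.6 kcal/mol in electronic energy between the minima at the two ends of the path at B3LYP-D3(BJ)/def2-SVP in the gas phase.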